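We have on the board `O=[C:5]=[C:1](F)F.COCC[C:3]#[CH:4]>>COCC[C:3]1=[CH:4][C:1](F)(F)[C:5]1=O`, and we begin with the frontier orbitals of its two molecules, where partner A is `O=[C:5]=[C:1](F)F`, which bears C1 and C5, and partner B is `[CH:4]#[C:3]CCOC`, which bears C3 and C4. Partner A offers the HOMO of partner A at -6.6 eV at B3LYP-D3(BJ)/def2-SVP and the LUMO of partner A at -2.8 eV at B3LYP-D3(BJ)/def2-SVP. Partner B offers the HOMO of partner B at -7.0 eV at B3LYP-D3(BJ)/def2-SVP and the LUMO of partner B at 0.9 eV at B3LYP-D3(BJ)/def2-SVP. Which pairing of a filled orbital with an empty one do we look at? The gap from the HOMO of partner A to the LUMO of partner B at B3LYP-D3(BJ)/def2-SVP, 7.5 eV, is larger than the gap from the HOMO of partner B to the LUMO of partner A at B3LYP-D3(BJ)/def2-SVP, 4.2 eV.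

The step drawn here, read from left to right, is a [2+2] cycloaddition of a ketene with an alkyne to a cyclobutenone.

Now the drawing. C1 carries two fluorines and is double-bonded to C5, which carries the oxygen. C3 carries the chain that ends in a methoxy group, and C4 carries a hydrogen. C1-C4 forms and C5-C3 forms, C1-C5 drops to a single bond, and C3-C4 ends as a double bond. The product holds a four-membered ring. Do the two new bonds arrive at one pace, or does one run ahead? And which partner gives up electrons on the way?

The optimised saddle point has 2.71 Å for C1-C4 and 1.93 Å for C5-C3 at the transition state. Charges are IAO charges and bond orders are Wiberg bond orders in the IAO basis, at B3LYP-D3(BJ)/def2-SVP. In these terms the structure shows a C1-C4 bond order of 0.10 at the transition state and a C5-C3 bond order of 0.36. Along the path C5-C3 changes before C1-C4. The two forming bonds have made 22% of their change in bond order on average at the transition state, and this is an early transition state. As for the electrons, partner B has given up 0.24 e of charge at the transition state.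

What does it cost to bend each partner into shape, and how high is the climb? Unless something else is named, an energy here is an electronic energy at ωB97M-V/def2-TZVP on geometries from B3LYP-D3(BJ)/def2-SVP in the gas phase and a barrier is counted from the separated molecules. For the bending alone, the electronic distortion energy of partner B at B3LYP-D3(BJ)/def2-SVP in the gas phase, 4.8 kcal/mol, is smaller than that of partner A, 15.9 kcal/mol. The 15.9 kcal/mol of electronic energy to distort partner A, the 4.8 kcal/mol of electronic energy to distort partner B and the electronic interaction energy of -17.2 kcal/mol between them add up to the barrier of 3.5 kcal/mol in electronic energy above the separated molecules at B3LYP-D3(BJ)/def2-SVP in the gas phase. For the climb itself, the calculation gives a barrier of 8.2 kcal/mol at ωB97M-V/def2-TZVP//B3LYP-D3(BJ)/def2-SVP in the gas phase, in electronic energy, above the separated molecules. And where does the step end? It closes with a -73.9 kcal/mol reaction energy at ωB97M-V/def2-TZVP//B3LYP-D3(BJ)/def2-SVP in the gas phase, in electronic energy, between the separate, relaxed molecules of the two sides.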